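For the step `CC[C:4](=[C:10]=[O:2])[C:8](C)=[O:6].C[C:7](C(F)(F)F)=[O:1]>>CC[C:4]1=[C:8](C)[O:6][C@:7](C)(C(F)(F)F)[O:1][C:10]1=[O:2]`, which bonds change between which atoms, what barrier does the calculation give, and what is to be allowed for on a next step of the same class? In `CC[C:4](=[C:10]=[O:2])[C:8](C)=[O:6]` the atom C4 bears an ethyl group and is double-bonded to C10, which is in turn double-bonded to O2; the remaining bond from C4 goes to C8, a carbonyl carbon that carries a methyl group and the oxygen O6. In `C[C:7](=[O:1])C(F)(F)F` the carbonyl carbon C7 carries a methyl group and a trifluoromethyl group, and its oxygen is O1. As drawn, from left to right, this step is a [4+2] cycloaddition of an alpha-oxoketene with a carbonyl compound to a 1,3-dioxin-4-one.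

In the alpha-oxoketene the atoms O6, C8, C4 and C10 make a chain of four, with a double bond at each end, O6-C8 and C4-C10, and a single bond in the middle, C8-C4. The carbonyl compound brings two atoms, C7 and O1, joined by a double bond. Two bonds form, each joining an end of the chain to an end of that double bond: O6-C7 forms on one side and C10-O1 forms on the other. No bond breaks. O6-C8 drops to a single bond. C4-C10 drops to a single bond. C7-O1 drops to a single bond. C8-C4 rises to a double bond. What is new in `CC[C:4]1=[C:8](C)[O:6][C@:7](C)(C(F)(F)F)[O:1][C:10]1=[O:2]` is a six-membered ring holding two oxygens, O6 and O1, both on C7. C7 is now a stereocentre bearing these two oxygens, the methyl group and the trifluoromethyl group. C10 is a ring carbonyl carbon bearing O1, O2 and C4, while C4 keeps its ethyl group and C8 its methyl group, on either end of the ring's carbon-carbon double bond.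

Geometries from B3LYP-D3(BJ)/def2-SVP; on them electronic energies in the gas phase, barriers from the complex of the two partners. From the separated molecules this step's barrier at B3LYP/def2-SVP reads 8.9 kcal/mol; they first bind to a complex 2.6 kcal/mol below them, and from that complex the barriers here are counted. The depth of the complex is no sharp number here: in a double-zeta basis close partners borrow each other's basis functions, and that lowers both the complex and the transition state by a few kcal/mol against the separated molecules. At B3LYP/def2-SVP this step's barrier is 11.5 kcal/mol, at B3LYP-D3(BJ)/def2-SVP 11.2 kcal/mol: a move by -0.3 kcal/mol. The class's own record, 248 steps computed alike: a median move of -0.7 kcal/mol, eight of ten from -1.7 kcal/mol to +1.4 kcal/mol: this step lies inside that span. For a next step of this class computed alike: add the class's median to the barrier at B3LYP/def2-SVP and allow for 2.1 kcal/mol: in eight of ten or more of these steps the sum lay that near the barrier at B3LYP-D3(BJ)/def2-SVP. For this step too the sum came within the allowance: 10.8 kcal/mol, 0.4 kcal/mol from its barrier at B3LYP-D3(BJ)/def2-SVP; without the median added the miss is 0.3 kcal/mol; this step is itself among the 248 steps counted.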